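`C[C:1]1=[C:2](c2cc(F)cc(F)c2)[CH2:10][CH:7]=[CH:3][CH2:5]1`

Notes to self on this step. A methyl group sits on C1 and a difluorophenyl group on C2, with its two fluorines meta to the ring carbon bonded to C2. C1 and C2 are the two ends of a ring double bond. Next to them stand the two methylene carbons: C5 is bonded to C1, and C10 is bonded to C2. C3 and C7 carry one hydrogen each and no substituent. The step as drawn is `C[C:1]1=[C:2](c2cc(F)cc(F)c2)[CH2:10][CH:7]=[CH:3][CH2:5]1>>C[c:1]1[c:2](-c2cc(F)cc(F)c2)[cH:10][cH:7][cH:3][cH:5]1.[H][H]`.

Go round the ring: C1, C2, C10, C7, C3, C5, then back to C1. That makes a six-membered carbon ring with two double bonds, C2-C1 and C3-C7, and a methylene carbon on each side of both. C5 and C10 stand opposite each other across the ring. Each route from C5 to C10 passes two carbons: C1 and C2 one way, C3 and C7 the other.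

Now the product side: two linked aryl rings, with the methyl group ortho to the link, plus a hydrogen molecule. Each methylene carbon gives up one hydrogen and keeps the other. H10 comes from C10 and H5 from C5. So H10-C10 and C5-H5 break, and H10-H5 forms. The ring left behind is an aryl ring, which changes every ring bond. C10-C2, C10-C7, C1-C5 and C5-C3, single as drawn in the reactant, gain double-bond character. C2-C1 and C3-C7, double as drawn, become ring bonds of the aryl ring. The methyl group and the difluorophenyl ring bear no labelled atom, and no bond to them changes. The whole change is a single step through one saddle point. How high is it?

Each number in a solvent rests on single points at the gas-phase geometries, in electronic energy at B3LYP-D3(BJ)/def2-SVP, and is set against the gas phase; the barrier is counted from the minimum at the reactant end of the path; up to 0.5 kcal/mol counts as about the same. The calculation finds a barrier of 45.2 kcal/mol in the gas phase. With the conductor-like model, acetonitrile lowers the barrier by 0.4 kcal/mol; toluene lowers it by 0.2 kcal/mol: both count as about the same as in the gas phase. With SMD, acetonitrile lowers the barrier by 0.1 kcal/mol; toluene raises it by 0.1 kcal/mol: both count as about the same as in the gas phase. The conductor-like model and SMD lie within 0.5 kcal/mol of each other in the barrier, for each solvent. The charges are IAO charges. As drawn, the named atoms are the ring carbons C1, C2, C3, C5, C7 and C10 with H10 and H5: at them H10-H5 forms, H10-C10 and C5-H5 break, C10-C2, C10-C7, C1-C5 and C5-C3 gain double-bond character, and C2-C1 and C3-C7 become ring bonds of the aryl ring. The named atoms bear 0.35 e less charge, whatever its sign, at the transition state than at the reactant end of the path. In every 100 steps computed alike whose named atoms bear over 0.10 e less charge, signs aside, at the transition state, acetonitrile in the conductor-like model lowers the barrier in 31, raises it in 34 and leaves it about the same in 35: this step belongs to the 35 with about the same barrier; in SMD acetonitrile leaves this step's barrier about the same.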